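`N#Cc1ccc([C:3]2=[C:5](C(F)(F)F)[CH2:2][S:6](=O)(=O)[CH2:9]2)cc1`

Let us start at the board with the ring as we draw it. We have a five-membered ring closed by the sulfone sulfur S6, and the ring atoms C2, C5, C3 and C9 run round from it. C5 carries the trifluoromethyl group and is joined by the drawn double bond to C3, and C3 carries the group that varies. C2 and C9 are the two methylene carbons on either side of S6. Here is one member written out, the 4-cyanophenyl one: `N#Cc1ccc([C:3]2=[C:5](C(F)(F)F)[CH2:2][S:6](=O)(=O)[CH2:9]2)cc1>>N#Cc1ccc([C:3]([C:5](C(F)(F)F)=[CH2:2])=[CH2:9])cc1.O=[S:6]=O`. Two bonds break, C2-S6 and C9-S6, and sulfur dioxide leaves in the same step. C2-C5 rises to a double bond, C3-C9 rises to a double bond, and C5-C3 drops to a single bond. The varied group therefore sits on a reacting atom, at an inner carbon of the diene, and the trifluoromethyl group sits on the neighbouring inner carbon.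

Now what differs. Four of the six members put an aryl ring on C3. In the 4-cyanophenyl and 3-cyanophenyl members that ring bears a cyano group, para and meta to the bond to C3. In the 4-methoxyphenyl and 2-methoxyphenyl members it bears a methoxy group, para and ortho to that bond. The methoxycarbonyl member puts the carbonyl carbon of an ester group directly on C3. The isopropyl member puts a saturated carbon with two methyl groups there.

What would one expect from these drawings alone? The forecaster reasoned that the carbon framework would give up electron density to the departing sulfur dioxide. It argued that the trifluoromethyl group would be draining the same framework. The forecaster reasoned that a group feeding density into the developing diene would lower the barrier and that a group pulling density out of it would raise the barrier. The forecaster expected that the 4-methoxyphenyl member would lie lowest, since its para methoxy group should be the best donor and should conjugate with C3. The isopropyl member should come next, since that group would donate at no cost in conjugation. The 2-methoxyphenyl member should sit third, since the ortho methoxy group should twist the ring out of the plane of the forming diene and lose part of its help. The forecaster reasoned that a meta cyano group would withdraw only inductively and that a para one would withdraw through conjugation as well, so 3-cyanophenyl should lie below 4-cyanophenyl. The forecaster expected that the ester group would be the strongest withdrawing group and that the methoxycarbonyl member would have the highest barrier.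

Now to the calculation: what follows is electronic energy at ωB97M-V/def2-TZVP on geometries from B3LYP-D3(BJ)/def2-SVP in the gas phase wherever nothing else is named, with each barrier counted from the reactant at its lowest located minimum. We take the energy of the whole change before any barrier. The 4-cyanophenyl ring on C3 comes with a reaction energy of 15.5 kcal/mol in electronic energy between the separate, relaxed molecules of the two sides at ωB97M-V/def2-TZVP//B3LYP-D3(BJ)/def2-SVP in the gas phase for the 4-cyanophenyl member. With the ester group on C3 we write down a reaction energy of 14.4 kcal/mol in electronic energy between the separate, relaxed molecules of the two sides at ωB97M-V/def2-TZVP//B3LYP-D3(BJ)/def2-SVP in the gas phase for the methoxycarbonyl member. The ortho methoxy ring brings a reaction energy of 18.0 kcal/mol in electronic energy between the separate, relaxed molecules of the two sides at ωB97M-V/def2-TZVP//B3LYP-D3(BJ)/def2-SVP in the gas phase for the 2-methoxyphenyl member. Placing the methoxy group para, we have a reaction energy of 17.3 kcal/mol in electronic energy between the separate, relaxed molecules of the two sides at ωB97M-V/def2-TZVP//B3LYP-D3(BJ)/def2-SVP in the gas phase for the 4-methoxyphenyl member. Back among the cyano rings, the meta position gives us a reaction energy of 15.6 kcal/mol in electronic energy between the separate, relaxed molecules of the two sides at ωB97M-V/def2-TZVP//B3LYP-D3(BJ)/def2-SVP in the gas phase for the 3-cyanophenyl member. And the isopropyl group on C3 comes with a reaction energy of 18.8 kcal/mol in electronic energy between the separate, relaxed molecules of the two sides at ωB97M-V/def2-TZVP//B3LYP-D3(BJ)/def2-SVP in the gas phase for the isopropyl member.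

With those six values on the board, we can bring in the barrier. Across the series the barrier in electronic energy above the reactant at its lowest located minimum at ωB97M-V/def2-TZVP//B3LYP-D3(BJ)/def2-SVP in the gas phase goes up as the reaction energy in electronic energy between the separate, relaxed molecules of the two sides at ωB97M-V/def2-TZVP//B3LYP-D3(BJ)/def2-SVP in the gas phase goes up. A line through the 6 members gives the barrier in electronic energy above the reactant at its lowest located minimum at ωB97M-V/def2-TZVP//B3LYP-D3(BJ)/def2-SVP in the gas phase a slope of 0.6 kcal/mol per kcal/mol against the reaction energy in electronic energy between the separate, relaxed molecules of the two sides at ωB97M-V/def2-TZVP//B3LYP-D3(BJ)/def2-SVP in the gas phase, with r squared 0.92 and a scatter of 0.3 kcal/mol.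

Now a test of the line. A line against the reaction energy in electronic energy between the separate, relaxed molecules of the two sides at ωB97M-V/def2-TZVP//B3LYP-D3(BJ)/def2-SVP in the gas phase that was fitted without the isopropyl member puts the barrier in electronic energy above the reactant at its lowest located minimum at ωB97M-V/def2-TZVP//B3LYP-D3(BJ)/def2-SVP in the gas phase of that member at 36.2 kcal/mol, which came out 0.8 kcal/mol too high.

Next come the barriers themselves, all six of them. The blind forecast that the barriers would rise in the order the 4-methoxyphenyl member, the isopropyl member, the 2-methoxyphenyl member, the 3-cyanophenyl member, the 4-cyanophenyl member and the methoxycarbonyl member does not hold: in rising order of the barrier in electronic energy above the reactant at its lowest located minimum at ωB97M-V/def2-TZVP//B3LYP-D3(BJ)/def2-SVP in the gas phase: the methoxycarbonyl member, 33.2 kcal/mol, and the 3-cyanophenyl member, 33.7 kcal/mol, and the 4-cyanophenyl member, 33.7 kcal/mol, about the same; the 4-methoxyphenyl member, 35.3 kcal/mol, and the isopropyl member, 35.4 kcal/mol, and the 2-methoxyphenyl member, 35.6 kcal/mol, about the same. Across the six we have a range of 2.4 kcal/mol between the lowest and the highest value of the barrier in electronic energy above the reactant at its lowest located minimum at ωB97M-V/def2-TZVP//B3LYP-D3(BJ)/def2-SVP in the gas phase in the series.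

Does the reaction energy go along with the barrier here?

Among the six members, in every pair that differs in both, the lower barrier in electronic energy above the reactant at its lowest located minimum at ωB97M-V/def2-TZVP//B3LYP-D3(BJ)/def2-SVP in the gas phase goes with the lower reaction energy between the separate, relaxed molecules of the two sides.

We turn now to the transition state itself. The charges are IAO charges and the bond orders are of Wiberg's kind, in the IAO basis, at B3LYP-D3(BJ)/def2-SVP. The transition state is central in all six members. Looking at the two carbon-sulfur bonds in two of the members, the two breaking bonds have made 54% of their change in bond order on average at the transition state of the 4-cyanophenyl member, while the two breaking bonds have made 56% of their change in bond order on average at the transition state of the methoxycarbonyl member. How evenly do the bonds change at that point? We note a synchronicity of 0.87 at the transition state of the 4-cyanophenyl member, a synchronicity of 0.92 at the transition state of the methoxycarbonyl member and a synchronicity of 0.93 at the transition state of the 2-methoxyphenyl member. The remaining members carry a synchronicity of 0.87 at the transition state of the 3-cyanophenyl member, a synchronicity of 0.89 at the transition state of the isopropyl member and a synchronicity of 0.82 at the transition state of the 4-methoxyphenyl member. Staying with that last member, C2-S6 is further along than C9-S6 at the transition state of the 4-methoxyphenyl member.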